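The forecaster had the drawing, the bonds that change, the level and the medium. It had no number at all. I start where it started, with the reaction as drawn: `COc1ccccc1[N@H+:1](C)[BH3-:9].O=[C:4]=[O:6]>>COc1ccccc1[N:1](C)[BH2:9].O=[CH:4][OH:6]`.

As drawn, from left to right, this step is a transfer of two hydrogens from an amine borane to carbon dioxide.

Partner A is `[BH3-:9][N@@H+:1](C)c1ccccc1OC`, which bears N1, H1, H9 and B9, and partner B is `O=[C:4]=[O:6]`, which bears C4 and O6.

I read the drawing atom by atom. B9 carries H9 and is bonded to N1. N1 carries H1, a methyl group and an aryl ring with a methoxy group. C4 sits between two oxygens, and one of them is O6. Two bonds form: H1-O6 and H9-C4. Two bonds break: H1-N1 and B9-H9. H9 moves to C4. H1 moves to O6. On the product side N1 and B9 are still bonded. That much is fixed by the drawing.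

Next comes the forecaster's reasoning, step by step. The forecaster reasoned that the boron side would be the harder half. It reasoned that carbon dioxide would accept a hydride poorly until bent, and that bending would cost energy. The barrier was expected to carry that cost. The forecaster thought the aryl group would draw electron density from nitrogen. That should help the proton and hinder the hydride. The forecaster pictured H9 caught between B9 and C4. It pictured H1 still close to N1 and only beginning to move toward O6. The forecaster judged that the new boron-nitrogen pi interaction would ease the product side. It concluded that the transition state should sit near the middle of the path.

Now I turn to the calculation. What follows is free energy (low modes after Grimme, 1 atm) at M06-2X/def2-TZVP on geometries from B3LYP-D3(BJ)/def2-SVP in the gas phase, with each barrier counted from the separated molecules, wherever nothing else is named.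

How high is the climb? In electronic energy the step shows a 17.0 kcal/mol barrier in electronic energy above the separated molecules at B3LYP-D3(BJ)/def2-SVP in the gas phase. The climb in free energy comes out as a 31.5 kcal/mol barrier in free energy (low modes after Grimme, 1 atm) above the separated molecules at M06-2X/def2-TZVP//B3LYP-D3(BJ)/def2-SVP in the gas phase. The blind forecast of 30.0 kcal/mol for the barrier in free energy (low modes after Grimme, 1 atm) above the separated molecules at M06-2X/def2-TZVP//B3LYP-D3(BJ)/def2-SVP in the gas phase proved 1.5 kcal/mol too low, which counts as a hit.

What does each partner pay on the way up? The electronic distortion energy of partner A at B3LYP-D3(BJ)/def2-SVP in the gas phase, 42.4 kcal/mol, is larger than that of partner B, 38.9 kcal/mol. Against these costs stands an electronic interaction energy of -64.4 kcal/mol between the two distorted partners at the transition state at B3LYP-D3(BJ)/def2-SVP in the gas phase. Across the whole step I note a reaction energy that comes to -1.7 kcal/mol in free energy (low modes after Grimme, 1 atm) between the separate, relaxed molecules of the two sides at M06-2X/def2-TZVP//B3LYP-D3(BJ)/def2-SVP in the gas phase.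

Which way should I look for the electrons? I go to the orbitals. The gap from the HOMO of partner A to the LUMO of partner B at B3LYP-D3(BJ)/def2-SVP, 7.5 eV, is smaller than the gap from the HOMO of partner B to the LUMO of partner A at B3LYP-D3(BJ)/def2-SVP, 9.4 eV.

Now the geometry, one atom at a time. I begin at boron, with B9-H9 at 1.23 Å at the reactant end of the path. The path then brings B9-H9 at 1.50 Å at the transition state. At carbon, H9 finishes with H9-C4 at 1.12 Å at the product end of the path. The optimised structure has H9-C4 at 1.25 Å at the transition state. The forecast of 1.45 Å for H9-C4 proved 0.20 Å too long.

Nitrogen is the next atom. I begin with H1-N1 at 1.03 Å at the reactant end of the path, and the path then brings H1-N1 at 1.26 Å at the transition state. The forecast of 1.15 Å for H1-N1 proved 0.11 Å too short.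

Oxygen remains. There I read H1-O6 at 1.24 Å, and the path ends with H1-O6 at 0.98 Å at the product end of the path.

Lengths are done, so I move to electrons. By bond order is meant the Wiberg bond order in the IAO basis, by charge the IAO charge, at B3LYP-D3(BJ)/def2-SVP. Partner A has given up 0.36 e of charge at the transition state, and partner B has taken up 0.36 e of charge at the transition state. On H9 I read a charge of -0.05 e on H9 at the reactant end of the path, then a charge of 0.05 e on H9 at the transition state. C4 shows a charge of 0.69 e on C4 at the reactant end of the path, then a charge of 0.51 e on C4 at the transition state.

The bond orders come next, pair by pair. The bond order of H9-C4 at the transition state, 0.57, is larger than that of H1-O6, 0.41. The bond order of B9-H9 at the transition state, 0.35, is smaller than that of H1-N1, 0.44. Between boron and nitrogen the calculation has a bond order of 0.95 for B9-N1 at the transition state.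

One question is left: how far has each bond come? Along the path the bonds change in one stage. H9-C4 has made 64% of its change in bond order at the transition state, and B9-H9 has made 64% of its change in bond order. H1-O6 has made 51% of its change in bond order, and H1-N1 has made 47% of its change in bond order. On average the four forming and breaking bonds stand at 57% of their change in bond order. The blind forecast that the transition state would be central holds: the transition state is central.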